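`C=C/[CH:7]=[N+:8](/C)[O-:2].CCC[C:9]#[C:3]C`

Two new bonds have to be made, C7-C9 and O2-C3, and a sceptic starts by checking them against the drawing: `C=C/[CH:7]=[N+:8](/C)[O-:2].CCC[C:9]#[C:3]C>>C=C[C@H:7]1[N:8](C)[O:2][C:3](C)=[C:9]1CCC`. As drawn, from left to right, this step is a 1,3-dipolar cycloaddition of a nitrone to an alkyne.

Read the left side atom by atom. C7 carries a hydrogen and the vinyl group and stands double-bonded to N8. N8 carries a methyl group and O2, with a formal plus charge on N8 and a formal minus charge on O2. In the alkyne, C9 carries the propyl chain and C3 carries a methyl group, and these two carbons share the triple bond.

Now the right side, checked the same way. C7 is joined to C9 and O2 to C3, while C7 stays on N8 and N8 on O2, so C7, N8, O2, C3 and C9 close a ring of five atoms. The vinyl group stays on C7, the propyl chain on C9, one methyl group on C3 and the other on N8. C7-N8 drops to a single bond. C9-C3, a triple bond on the left, stands as a double bond in the ring. The formal charges on N8 and O2 are gone on the right.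

That much is drawing, and a drawing carries no energies. Two definitions come next, so that each number means one thing. Unless something else is named, an energy here is an electronic energy at B3LYP-D3(BJ)/def2-SVP in the gas phase and a barrier is counted from the complex of the two partners. Likewise, the bond orders are of Wiberg's kind, in the IAO basis and the charges are IAO charges.

Now to the atoms that must meet. How far does C7 stand from C9, and O2 from C3, on the reactant side of the path? In the calculation, the point at 4% of the stretch of the path in which the bonds change has an electronic energy at B3LYP-D3(BJ)/def2-SVP in the gas phase of 10.3 kcal/mol above the complex of the two partners, with 2.66 Å for C7-C9 (bond order 0.05), 2.45 Å for O2-C3 (0.07).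

Where, then, does the transition state lie? 43% of the stretch of the path in which the bonds change lies before the transition state. How high is it? The calculation gives a 19.1 kcal/mol barrier at B3LYP-D3(BJ)/def2-SVP in the gas phase, in electronic energy, above the complex of the two partners. Beside it stands a 21.0 kcal/mol barrier at ωB97M-V/def2-TZVP//B3LYP-D3(BJ)/def2-SVP in the gas phase, in electronic energy, above the complex of the two partners. The path runs in one stage. How far have the two forming bonds come in bond order at the transition state? At the transition state the two forming bonds stand, on average, at 33% of their change in bond order; under 40% counts as early and over 60% as late, so it is early; the per cent of the stretch measures something else, the place on the way.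

Back to C7 and O2 and their partners C9 and C3. How close do these pairs stand on the product side of the transition state? Along the computed path, the point at 77% of the stretch of the path in which the bonds change has an electronic energy at B3LYP-D3(BJ)/def2-SVP in the gas phase of 1.5 kcal/mol below the complex of the two partners, with 1.78 Å for C7-C9 (bond order 0.79), 1.68 Å for O2-C3 (0.78). At 77% of that stretch the path is not yet at its end: the energy there lies 31.9 kcal/mol above the minimum at the product end of the path. The step as a whole has a reaction energy of -33.4 kcal/mol at B3LYP-D3(BJ)/def2-SVP in the gas phase, in electronic energy, between the minima at the two ends of the path.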